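What does it do to a four-membered transition state when the migrating oxygen carries a methyl group where it carried a hydrogen? Look at the hydrogen member with me: `C=[C:9]([OH:8])/[CH:1]=[C:2](\N)O>>C=[C:9]=[CH:1][C:2](N)(O)[OH:8]`. In the reactant `C=[C:9]([OH:8])/[CH:1]=[C:2](\N)O`, O8 is bonded to C9, and C9 is bonded to C1, which is double-bonded to C2. In the product, O8 is bonded to C2. You can read off the changes yourself. C2-O8 forms. C9-O8 breaks. C2-C1 drops to a single bond, and C9-C1 rises to a double bond, which leaves an allene unit in the product. The reacting atoms C1, C2, O8 and C9 form a ring of four atoms at the saddle point.

Now the methyl member: `C=[C:9]([O:8]C)/[CH:1]=[C:2](\N)O>>C=[C:9]=[CH:1][C:2](N)(O)[O:8]C`. What is changed? Only the group on O8. Where does it sit? On the very atom that gains one bond and gives up another. That leaves you with three questions. How high is each barrier? How far has each bond to O8 changed at the saddle point? How do the two products compare in energy?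

A word on conventions before any number: unless something else is named, an energy here is an electronic energy at B3LYP-D3/TZVP in the gas phase, and a barrier is counted from the reactant as the data set optimised it on its own. The energies are the RGD1 data set's own, at B3LYP-D3/TZVP; the set assigned each saddle point to its reaction with a trained classifier and reports no path followed from any of them at a DFT level; bond orders and charges are ours, at B3LYP-D3(BJ)/def2-SVP on the data set's geometries.

On the barrier, the calculation gives a clear answer: going from the hydrogen member to the methyl member lowers the barrier in electronic energy at B3LYP-D3/TZVP in the gas phase (above the reactant as the data set optimised it on its own) by 4.8 kcal/mol, from 63.9 kcal/mol to 59.1 kcal/mol.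

Next, the picture at each saddle point. You need a definition here: by bond order is meant the Wiberg bond order in the IAO basis, at B3LYP-D3(BJ)/def2-SVP on the data set's geometries. The group stands on O8. The bonds to ask about are C2-O8 and C9-O8. By these bond orders, the two members are about the same in the mean share of their change in bond order that the two forming and breaking bonds have made, the share of its change in bond order that C2-O8 has made, the share of its change in bond order that C9-O8 has made and the synchronicity, all at the transition state. As for the position of the saddle point between the two sides, the transition state is central in both members.

And the product side? The calculation finds that the reaction energy in electronic energy at B3LYP-D3/TZVP in the gas phase (between the molecules of the two sides, each as the data set optimised it on its own) for the hydrogen member, 19.2 kcal/mol, and that for the methyl member, 18.4 kcal/mol, are about the same.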